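Question: for the ring closure of `C[C:6](=[O:1])[CH:9]=[C:7]=[O:3]` with `[CH:5]#[C:4][Si](C)(C)C`, how does the computed barrier depend on the level at which the energy is evaluated?

Two bonds have to be made: O1-C4 forms between the ketone oxygen and the alkyne carbon that carries the trimethylsilyl group, and C7-C5 forms between the ketene carbon and the terminal alkyne carbon. Nothing has to be broken outright. The labelled reaction is `C[C:6](=[O:1])[CH:9]=[C:7]=[O:3].C[Si](C)(C)[C:4]#[CH:5]>>C[Si](C)(C)[c:4]1[o:1][c:6](C)[cH:9][c:7](=[O:3])[cH:5]1`. The chain O1, C6, C9, C7 of one molecule is joined at both of its ends to the pair C4, C5 of the other, so a six-membered ring closes, and the product is `C[c:6]1[cH:9][c:7](=[O:3])[cH:5][c:4]([Si](C)(C)C)[o:1]1`. Within that ring the drawn bonds are redistributed. O1-C6 drops to a single bond. C6-C9 rises to a double bond. C9-C7 drops to a single bond. The triple bond C4-C5 of the alkyne is drawn as a double bond in the product, and O3 stays outside the ring as a carbonyl oxygen on C7.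

The saddle point and the minima on both sides of it were optimised at B3LYP-D3(BJ)/def2-SVP in the gas phase. The two other levels are single points on those structures. What is open is this: how high is the barrier at the level of the geometries, and what does each of the other two levels make of the same saddle point?

A convention comes before any energy: unless something else is named, an energy here is an electronic energy at B3LYP-D3(BJ)/def2-SVP in the gas phase, and a barrier is counted from the separated molecules.

The shifts are told ahead of the barriers themselves, with the two further levels taken in the order of their basis sets. For the first of them, in electronic energy in the gas phase, the change from B3LYP-D3(BJ)/def2-SVP to ωB97X-D/6-311+G(d,p)//B3LYP-D3(BJ)/def2-SVP raises the barrier, counted from the separated molecules, by 9.2 kcal/mol. For the second, in electronic energy in the gas phase, the change from B3LYP-D3(BJ)/def2-SVP to ωB97X-D/def2-TZVP//B3LYP-D3(BJ)/def2-SVP raises the barrier, counted from the separated molecules, by 10.4 kcal/mol.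

Now the barriers themselves, in the same order of levels: keeping the structures of the saddle point and of the minima on both sides as B3LYP-D3(BJ)/def2-SVP gave them, the barrier in electronic energy above the separated molecules in the gas phase is 11.1 kcal/mol at B3LYP-D3(BJ)/def2-SVP, 20.3 kcal/mol at ωB97X-D/6-311+G(d,p) and 21.5 kcal/mol at ωB97X-D/def2-TZVP.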